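Which bonds change in `[BH3-:9][O+:4]=[CH2:6]>>[BH2:9][O:4][CH3:6]`, and what can be said of its barrier?

The bond to be made is H9-C6 and the bond to be broken is B9-H9. As drawn, from left to right, this step is a hydride shift from boron to carbon in the Lewis adduct of a borane and a carbonyl compound.

Read the left-hand structure atom by atom. It is a chain of three heavy atoms, B9, O4 and C6, and every other atom is hydrogen. B9 bears three hydrogens, H9 among them, and it carries the formal negative charge. O4 stands in the middle of the chain, joined to B9 by a single bond and to C6 by a double bond, and it carries the formal positive charge. C6 is the carbonyl carbon and bears two hydrogens. The two formal charges sit on neighbouring atoms, B9 and O4, and the molecule as a whole is neutral.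

Of the three hydrogens on B9, the label H9 marks the one that takes part in the step. The other two stay on boron in the drawing, and the two on C6 stay on carbon.

Now the changes between the named atoms. H9-C6 forms and B9-H9 breaks in the same step. C6-O4 drops to a single bond. B9-O4 is drawn as a single bond on both sides of the arrow.

The right-hand structure carries formal charges on none of its atoms. Its new bond is H9-C6, which gives C6 three hydrogens: a methyl group on O4. O4 now bears two single bonds, and B9 bears two hydrogens and O4.

Counted from the reactant at its lowest located minimum; in this class one molecule passes through the saddle point; all at B3LYP-D3(BJ)/def2-SVP in the gas phase, the geometries and harmonic frequencies too. Vibrations keep half a quantum each even at absolute zero: the zero-point energy; its change on the way to the saddle point goes into the barrier. A correction of -1.3 kcal/mol leads from 16.0 kcal/mol in electronic energy to 14.7 kcal/mol with zero-point energy. 177 reactions counted for the class: a median correction of -0.9 kcal/mol, four in five between -1.2 kcal/mol and -0.7 kcal/mol. Among these reactions a correction of -0.9 kcal/mol brought the electronic barrier to the one with zero-point energy, within a margin of 0.3 kcal/mol, in at least four cases in five. For this reaction the median correction gives 15.1 kcal/mol, the computed barrier 14.7 kcal/mol: a gap of 0.4 kcal/mol, outside the margin.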